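Five reacting atoms make up the ring at the saddle point of this step: `CC(C)/[CH:9]=[S+:1]/[O-:8].COC(=O)OC[C:4]#[CH:3]>>COC(=O)OC[C:4]1=[CH:3][O:8][S:1][C@H:9]1C(C)C`. As drawn, from left to right, this step is a 1,3-dipolar cycloaddition of a sulfine (a thiocarbonyl oxide) to an alkyne.

Start with what the drawing tells a bench chemist. The sulfine `CC(C)/[CH:9]=[S+:1]/[O-:8]` has an isopropyl group on C9, and C9 is doubly bonded to S1. S1 carries a formal positive charge and O8 a formal negative one. The alkyne `[CH:3]#[C:4]COC(=O)OC` has one hydrogen on C3, while C4 carries a methylene group that leads through oxygen to the carbonate. Two bonds form, C9-C4 and O8-C3. C9-S1 drops to a single bond, and C4-C3 is drawn triple on the left and double on the right. In the product `COC(=O)OC[C:4]1=[CH:3][O:8][S:1][C@H:9]1C(C)C`, C9 is bonded to S1 and C4, and O8 is bonded to S1 and C3.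

The saddle point and the minima on both sides were optimised at B3LYP-D3(BJ)/def2-SVP, and every other level here is a single point on those geometries. How high does this ring of atoms sit above the two starting molecules? How much does the number on my page depend on the level named beside it? Unless something else is named, an energy here is an electronic energy at B3LYP-D3(BJ)/def2-SVP in the gas phase, and a barrier is counted from the separated molecules.

Take the basis sets in turn. In electronic energy in the gas phase, the change from B3LYP-D3(BJ)/def2-SVP to B3LYP-D3(BJ)/6-31G(d)//B3LYP-D3(BJ)/def2-SVP moves the barrier, counted from the separated molecules, by 0.4 kcal/mol, which counts as about the same. For the next basis set, in electronic energy in the gas phase, the change from B3LYP-D3(BJ)/def2-SVP to B3LYP-D3(BJ)/def2-TZVP//B3LYP-D3(BJ)/def2-SVP raises the barrier, counted from the separated molecules, by 9.2 kcal/mol. Three levels remain. With the first of them, in electronic energy in the gas phase, the change from B3LYP-D3(BJ)/def2-SVP to B3LYP/def2-SVP//B3LYP-D3(BJ)/def2-SVP raises the barrier, counted from the separated molecules, by 9.0 kcal/mol. With the second, in electronic energy in the gas phase, the change from B3LYP-D3(BJ)/def2-SVP to PBE0-D3(BJ)/def2-TZVP//B3LYP-D3(BJ)/def2-SVP raises the barrier, counted from the separated molecules, by 8.3 kcal/mol. With the third, in electronic energy in the gas phase, the change from B3LYP-D3(BJ)/def2-SVP to M06-2X/def2-TZVP//B3LYP-D3(BJ)/def2-SVP raises the barrier, counted from the separated molecules, by 12.1 kcal/mol.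

Those are the shifts; what do the barriers themselves come to? For the sulfine and the alkyne reaching the saddle point, the starting figure is a barrier in electronic energy above the separated molecules at B3LYP-D3(BJ)/def2-SVP in the gas phase that comes to 9.7 kcal/mol. Beside it stands a barrier in electronic energy above the separated molecules at B3LYP-D3(BJ)/6-31G(d)//B3LYP-D3(BJ)/def2-SVP in the gas phase that comes to 10.1 kcal/mol. Next comes a barrier in electronic energy above the separated molecules at B3LYP-D3(BJ)/def2-TZVP//B3LYP-D3(BJ)/def2-SVP in the gas phase that comes to 18.9 kcal/mol. Then there is a barrier in electronic energy above the separated molecules at B3LYP/def2-SVP//B3LYP-D3(BJ)/def2-SVP in the gas phase that comes to 18.8 kcal/mol. The same saddle point also carries a barrier in electronic energy above the separated molecules at PBE0-D3(BJ)/def2-TZVP//B3LYP-D3(BJ)/def2-SVP in the gas phase that comes to 18.0 kcal/mol. The last entry is a barrier in electronic energy above the separated molecules at M06-2X/def2-TZVP//B3LYP-D3(BJ)/def2-SVP in the gas phase that comes to 21.8 kcal/mol.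

Now the other end of the step, where the new bonds C9-C4 and O8-C3 are in place. What does the product come to against the two starting molecules? The starting figure here is a reaction energy in electronic energy between the separate, relaxed molecules of the two sides at B3LYP-D3(BJ)/def2-SVP in the gas phase that comes to -70.7 kcal/mol. Beside it stands a reaction energy in electronic energy between the separate, relaxed molecules of the two sides at B3LYP-D3(BJ)/6-31G(d)//B3LYP-D3(BJ)/def2-SVP in the gas phase that comes to -68.9 kcal/mol. Next comes a reaction energy in electronic energy between the separate, relaxed molecules of the two sides at B3LYP-D3(BJ)/def2-TZVP//B3LYP-D3(BJ)/def2-SVP in the gas phase that comes to -50.3 kcal/mol. Then there is a reaction energy in electronic energy between the separate, relaxed molecules of the two sides at B3LYP/def2-SVP//B3LYP-D3(BJ)/def2-SVP in the gas phase that comes to -61.0 kcal/mol. The same two ends of the step also carry a reaction energy in electronic energy between the separate, relaxed molecules of the two sides at PBE0-D3(BJ)/def2-TZVP//B3LYP-D3(BJ)/def2-SVP in the gas phase that comes to -58.8 kcal/mol. The last entry is a reaction energy in electronic energy between the separate, relaxed molecules of the two sides at M06-2X/def2-TZVP//B3LYP-D3(BJ)/def2-SVP in the gas phase that comes to -56.2 kcal/mol.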